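`C[C:7](=O)[OH:10].C=[CH:6]C>>C=[C:6](C)[C:7](C)=O.[OH2:10]` is the first reaction, and `O=[C:12](O)[OH:2].C=[CH:8][O:5]O>>O=[C:12](O)[O:5]O.C=[CH:8][OH:2]` is the second reaction. Which has the higher barrier, the condensation of acetic acid with propene to a ketone and water, or the exchange of groups between carbonic acid and vinyl hydroperoxide that gives a peroxy acid and vinyl alcohol, and does the gap between the two stay the same from electronic energy to free energy?

The first reaction begins with a carboxylic acid and an alkene. Acetic acid, `C[C:7](=O)[OH:10]`, carries a methyl group, a carbonyl oxygen and a hydroxyl group on its carbonyl carbon C7, and O10 is the oxygen of that hydroxyl group. Propene, `C=[CH:6]C`, is a three-carbon alkene whose central carbon C6 carries a methyl group, a double bond to a methylene end and one hydrogen, H6. Four bonds change in this reaction. Two of them are new: C7-C6 forms between the carbonyl carbon of the acid and the central carbon of the alkene, and O10-H6 forms between the hydroxyl oxygen of the acid and the hydrogen of the alkene. Two are lost: C6-H6 breaks on the alkene, and C7-O10 breaks on the acid. The reacting atoms C7, C6, H6 and O10 form a ring of four atoms at the transition state. At the end C7 still bears its methyl group and its carbonyl oxygen, and its third bond runs to C6. C6 keeps its methyl group and its double bond to the methylene end, and its hydrogen has given way to the acetyl group. The new molecule is an unsaturated ketone, with the alkene and the carbonyl group on neighbouring carbons. Beside it stands a molecule of water, built from O10, the hydrogen that O10 already carried and H6. What was absent at the start is a carbon-carbon bond between the two partners, and water itself.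

The second reaction begins with an acid and a hydroperoxide. Carbonic acid, `O=[C:12](O)[OH:2]`, has a central carbon C12 bearing a carbonyl oxygen and two hydroxyl groups, and O2 is the oxygen of one of these. Vinyl hydroperoxide, `C=[CH:8][O:5]O`, has a vinyl group whose substituted carbon C8 carries O5, and O5 is bonded to a further oxygen that bears a hydrogen. Here too four bonds change. C12-O5 forms between the carbon of the acid and the peroxide oxygen on the vinyl group, and O2-C8 forms between the hydroxyl oxygen of the acid and the vinyl carbon. C12-O2 breaks on the acid, and C8-O5 breaks on the hydroperoxide. At the transition state the reacting atoms C12, O5, C8 and O2 again form a ring of four atoms. The drawing amounts to two groups trading places: the hydroxyl group on O2 passes from C12 to C8, and the hydroperoxy group on O5 passes from C8 to C12. The oxygen-oxygen bond of the peroxide stands on both sides of the drawing, and so does the hydrogen on O2. At the end C8 bears a hydroxyl group in place of the hydroperoxy group. That molecule is vinyl alcohol, an enol. C12 bears a carbonyl oxygen, a hydroxyl group and a hydroperoxy group, and that molecule is a peroxy acid derived from carbonic acid. Nothing new joins carbon to carbon here, and no water appears.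

The two drawings share a form. In each, an acid gives up a hydroxyl oxygen from its carbonyl carbon and that carbon takes a new partner from the other molecule. Two bonds form and two break in both. The new partner of the acid carbon is a carbon in the first reaction and an oxygen in the second reaction. The departing hydroxyl oxygen takes on a hydrogen in the first reaction and a carbon in the second reaction. Counted off the drawings, the first reaction starts with ten bonds to hydrogen: three on the methyl group of acetic acid, one on its hydroxyl group and six on propene. The second reaction starts with six: two on carbonic acid, three on the vinyl group and one on the hydroperoxy group. Of its four changing bonds, the first reaction has two that end at H6; the four of the second reaction join carbon to oxygen. Side by side, one or more of the bonds that form or break in the first reaction end at a hydrogen atom, in the second reaction none does; both start from two molecules and end as two; the two are paired because their electronic barriers lie within 5.0 kcal/mol, their heavy atoms within three, they share no molecule and are not of one class.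

All barriers here stand at ωB97M-V/def2-TZVP on geometries from B3LYP-D3(BJ)/def2-SVP in the gas phase; each barrier is counted from the separated molecules. A frequency calculation at B3LYP-D3(BJ)/def2-SVP gives the zero-point and thermal terms; the temperature is 298.15 K.

For the first reaction, in kcal/mol: 74.1 in electronic energy, 71.6 with zero-point energy, 71.2 as an enthalpy, 83.7 as a free energy (harmonic, 1 atm), 82.0 as a free energy (low modes after Grimme, 1 M).

From electronic energy to free energy, the second reaction's barrier in kcal/mol reads 76.2 (electronic energy), 75.7 (zero-point energy added), 74.9 (enthalpy), 88.3 (free energy, harmonic, 1 atm), 86.7 (free energy, low modes after Grimme, 1 M).

Each drawing has two separate molecules on its left side. From 1 atm to 1 M both free-energy barriers fall by 1.9 kcal/mol at 298.15 K (RT ln 24.46): in each reaction two molecules become one saddle point. Apart from the standard state, the last step moves the first reaction's barrier by +0.2 and the second's by +0.3 kcal/mol: the low modes' treatment after Grimme.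

The second reaction's barrier is the higher in both: by 2.1 kcal/mol in electronic energy and by 4.7 kcal/mol in free energy (low modes after Grimme, 1 M), a gap wider by 2.6 kcal/mol. Step by step, the first reaction's barrier less the second's changes by -2.0 with zero-point energy, by +0.4 on the way to enthalpy, by -0.9 on the way to free energy and by -0.1 kcal/mol in the last step: together -2.6 kcal/mol, from -2.1 kcal/mol in electronic energy to -4.7 kcal/mol in free energy (low modes after Grimme, 1 M); a plus raises the first reaction's barrier against the second's. Of the four steps zero-point energy moves the gap most; in 81 of every 100 pairs of this kind (a hydrogen at the changing bonds in one reaction alone; both from two molecules to two) drawn as this one is, computed alike, in which one step leads at all, the same step leads. With zero-point energy the first reaction's barrier changes by -2.5 and the second reaction's by -0.5 kcal/mol: the lower step, by 2.0 kcal/mol, is the first reaction's.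

C6-H6 joins H6 to C6, the alkene carbon that also carries the methyl group. In the calculation, above 2,500 cm-1 the first reaction has ten modes in the two separate molecules and nine at the saddle point, the second six and six; in both the first count equals the number of bonds to hydrogen atoms; the first reaction has one such mode fewer at its saddle point and one bond to hydrogen that breaks, C6-H6; the second reaction has none fewer and none that breaks. For the bonds to hydrogen and for everything else, of the two zero-point steps the modes above 2,500 cm-1 give -4.5 in the first reaction and -0.6 kcal/mol in the second, 3.9 kcal/mol apart, the lower in the first reaction; all other modes together give +2.0 in the first and +0.1 kcal/mol in the second. Turning to acetic acid and propene beside carbonic acid and vinyl hydroperoxide, in this pair, as in 88 of 100 of its kind, the lower zero-point step is that of the reaction with a hydrogen among the atoms whose bonds form or break; here every pair of the kind is counted, whichever step leads, and only the two zero-point steps are compared. The modes above 2,500 cm-1 are the stretches of the bonds to hydrogen; in the first reaction the hydrogen whose bond breaks has no such stretch at the saddle point, and that stretch's zero-point energy comes off the barrier; of the 3.9 kcal/mol that the modes above 2,500 cm-1 put between the two zero-point steps, all other modes together take back 1.9 kcal/mol.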